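`Cl[C:7]([CH:2]=[C:4]=[O:9])=[O:5].CC(=O)OC[CH:3]=[O:8]>>CC(=O)OC[C@@H:3]1[O:5][C:7](Cl)=[CH:2][C:4](=[O:9])[O:8]1`

`c1ccc([C:7]([CH:2]=[C:4]=[O:9])=[O:5])cc1.CC(=O)OC[CH:3]=[O:8]>>CC(=O)OC[C@@H:3]1[O:5][C:7](c2ccccc2)=[CH:2][C:4](=[O:9])[O:8]1`

Taken from left to right as drawn, the one reaction is a [4+2] cycloaddition of an alpha-oxoketene with a carbonyl compound to a 1,3-dioxin-4-one and so is the other.

A single group separates the two reactions: in the chloro member a chlorine atom is bonded to C7, and in the phenyl member a phenyl ring is bonded to C7 through one of its carbons. The left-hand side of each reaction holds two molecules. One has C2 between the acyl carbon C7, double-bonded to O5, and the ketene carbon C4, double-bonded to C2 and to O9. The other is the same molecule in the chloro member and the phenyl member: an aldehyde whose carbon C3, double-bonded to O8, carries a methylene group with an acetate ester on it.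

The right-hand side of each reaction is one molecule containing a six-membered ring. That ring runs from C3 through O5, C7, C2, C4 and O8 back to C3. In both members, O5-C3 and C4-O8 are the new bonds. O5-C7, C2-C4 and C3-O8 each drops to a single bond, and C7-C2 rises to a double bond. No pair of atoms bonded on the left-hand side stands unbonded on the right-hand side. The changed group stands on C7 on each side: on the left-hand side on a carbonyl carbon, on the right-hand side on a ring carbon of the new double bond to C2. C7 is itself an atom whose bonds change, and it lies next to O5, one end of the new bond O5-C3.

Two reaction energies within 1.0 kcal/mol of each other are too close to call; otherwise the more negative one is named as the lower; the four numbers rest on the structures optimised at B3LYP-D3(BJ)/def2-SVP; right-hand side less left-hand side, taken between the separate, relaxed molecules of the two sides: that is either member's reaction energy; the four reaction energies are electronic energies, computed for the gas phase.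

For the reaction energy at B3LYP-D3(BJ)/def2-SVP the calculation returns -22.1 kcal/mol for the chloro member and -33.1 kcal/mol for the phenyl member: the phenyl member is lower in reaction energy by 11.0 kcal/mol.

The chloro member's reaction energy at B3LYP-D3(BJ)/def2-TZVP amounts to -15.0 kcal/mol, the phenyl member's to -25.3 kcal/mol; the phenyl member's reaction energy is the lower of the two, by 10.3 kcal/mol.

On paper, the phenyl member's reaction forwards and the chloro member's backwards add up to an exchange, whose energy is the phenyl member's reaction energy less the chloro member's.

The chloro member's reaction energy shifts by +7.1 kcal/mol between B3LYP-D3(BJ)/def2-SVP and B3LYP-D3(BJ)/def2-TZVP; the phenyl member's shifts by +7.8 kcal/mol; the difference reads -11.0 kcal/mol at B3LYP-D3(BJ)/def2-SVP and -10.3 kcal/mol at B3LYP-D3(BJ)/def2-TZVP and so changes by 0.7 kcal/mol.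

For this class the count runs over 824 pairs, which draw on 468 reactions: the median sizes are 7.5 kcal/mol for the shift of a reaction energy and 0.5 kcal/mol for the change of a difference; in eight pairs out of ten the change stays at 1.0 kcal/mol or less; of 551 pairs with a lower member at B3LYP-D3(BJ)/def2-SVP, that member is still the lower at B3LYP-D3(BJ)/def2-TZVP in 502, the other one in none, and the call is too close in 49; this pair is part of that count.

For a pair of the class that was not counted, no correction is applied: the difference at B3LYP-D3(BJ)/def2-SVP is taken over at B3LYP-D3(BJ)/def2-TZVP, and eight times out of ten that misses by 1.0 kcal/mol or less; of the 551 ranked pairs the ranking survives in 502; one reaction energy alone shifts by 7.5 kcal/mol in the median, at least double the 0.5 kcal/mol of a difference; the counts compare one setting with the other and give no verdict on either level.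

The rule, applied to this pair, misses by 0.7 kcal/mol, within the 1.0 kcal/mol allowed; the ranking is the same both times: the phenyl member lies lower at B3LYP-D3(BJ)/def2-SVP and at B3LYP-D3(BJ)/def2-TZVP.

How often such an estimate holds was counted on some computed cases of the class; for further cases it may hold less often.

The reaction energies are better taken from ωB97M-V/def2-TZVP, which on the same geometries gives -21.6 kcal/mol for the chloro member and -30.3 kcal/mol for the phenyl member.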